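`C/[CH:2]=[CH:3]/[CH:7]=[CH:8]/Cl.c1coc(C[CH:1]=[O:9])c1`

How high is the barrier of this step, and what do the barrier and the reaction energy come to at each level applied to one set of optimised structures?

The diene chain carries a methyl group on C2 at one end and a chlorine atom on C8 at the other. C3 and C7 are the two inner carbons of the chain, each bearing one hydrogen. In the aldehyde partner, C1 is the carbonyl carbon and O9 its oxygen; C1 carries a hydrogen and a methylene group, and that methylene group joins it to a furan ring. The step as drawn is `C/[CH:2]=[CH:3]/[CH:7]=[CH:8]/Cl.c1coc(C[CH:1]=[O:9])c1>>C[C@H:2]1[CH:3]=[CH:7][C@@H:8](Cl)[O:9][C@H:1]1Cc1ccco1`. The step drawn here, read from left to right, is a hetero-Diels-Alder reaction of a diene with a heterodienophile.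

Two bonds form, C2-C1 and C8-O9. The drawn product has a six-membered ring made of C1, C2, C3, C7, C8 and O9, with the chlorine atom on C8 beside the ring oxygen and the methyl group on C2 beside C1. C3-C7 rises to a double bond, while C2-C3, C7-C8 and C1-O9 each drop to a single bond. At the saddle point the reacting atoms form a ring of six atoms, and the shape is endo.

The saddle point and the minima on both sides were optimised at B3LYP-D3(BJ)/def2-SVP, and each further level is a single point on those geometries. The setting, unless another is named: electronic energy, B3LYP-D3(BJ)/def2-SVP, the gas phase, with a barrier measured from the separated molecules. What does the geometry's own level give for this step? The calculation finds a barrier of 20.9 kcal/mol in electronic energy above the separated molecules at B3LYP-D3(BJ)/def2-SVP in the gas phase. Between the two sides of the step stands a reaction energy of -28.7 kcal/mol in electronic energy between the separate, relaxed molecules of the two sides at B3LYP-D3(BJ)/def2-SVP in the gas phase.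

What remains once the dispersion term is taken away from this level? The single point carries a barrier of 29.9 kcal/mol in electronic energy above the separated molecules at B3LYP/def2-SVP//B3LYP-D3(BJ)/def2-SVP in the gas phase. With it comes a reaction energy of -18.6 kcal/mol in electronic energy between the separate, relaxed molecules of the two sides at B3LYP/def2-SVP//B3LYP-D3(BJ)/def2-SVP in the gas phase. At B3LYP-D3(BJ)/def2-SVP, in electronic energy, the D3(BJ) dispersion term lowers the barrier, counted from the separated molecules, by 9.0 kcal/mol.

What happens when the dispersion term stays and the basis set changes? This single point carries a barrier of 20.2 kcal/mol in electronic energy above the separated molecules at B3LYP-D3(BJ)/6-31G(d)//B3LYP-D3(BJ)/def2-SVP in the gas phase. Beside it stands a reaction energy of -28.4 kcal/mol in electronic energy between the separate, relaxed molecules of the two sides at B3LYP-D3(BJ)/6-31G(d)//B3LYP-D3(BJ)/def2-SVP in the gas phase. Set against B3LYP-D3(BJ)/def2-SVP, B3LYP-D3(BJ)/6-31G(d)//B3LYP-D3(BJ)/def2-SVP moves the barrier, counted from the separated molecules, by 0.7 kcal/mol: the two values count as about the same; both barriers are in electronic energy in the gas phase.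

Two levels remain, each with a functional and a basis set of its own. The next single point carries a barrier of 25.3 kcal/mol in electronic energy above the separated molecules at M06-2X/def2-TZVP//B3LYP-D3(BJ)/def2-SVP in the gas phase. Its companion is a reaction energy of -27.8 kcal/mol in electronic energy between the separate, relaxed molecules of the two sides at M06-2X/def2-TZVP//B3LYP-D3(BJ)/def2-SVP in the gas phase. Set against B3LYP-D3(BJ)/def2-SVP, M06-2X/def2-TZVP//B3LYP-D3(BJ)/def2-SVP raises the barrier, counted from the separated molecules, by 4.4 kcal/mol; both barriers are in electronic energy in the gas phase. The last single point carries a barrier of 26.2 kcal/mol in electronic energy above the separated molecules at ωB97X-D/def2-TZVP//B3LYP-D3(BJ)/def2-SVP in the gas phase. Its companion is a reaction energy of -26.4 kcal/mol in electronic energy between the separate, relaxed molecules of the two sides at ωB97X-D/def2-TZVP//B3LYP-D3(BJ)/def2-SVP in the gas phase. Set against B3LYP-D3(BJ)/def2-SVP, ωB97X-D/def2-TZVP//B3LYP-D3(BJ)/def2-SVP raises the barrier, counted from the separated molecules, by 5.3 kcal/mol; both barriers are in electronic energy in the gas phase.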